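`O=[C:1]=[CH2:6].C[Si](C)(C)[C:2]#[CH:3]>>C[Si](C)(C)[C:2]1=[CH:3][C:1](=O)[CH2:6]1`

`O=[C:1]=[CH2:6].FC(F)[C:2]#[CH:3]>>O=[C:1]1[CH2:6][C:2](C(F)F)=[CH:3]1`

Taken from left to right as drawn, the one reaction is a [2+2] cycloaddition of a ketene with an alkyne to a cyclobutenone and so is the other.

Both reactions start from the same ketene, with oxygen on C1 and the methylene end at C6. The partner on the left-hand side of each is a terminal alkyne, with C2 and C3 joined by a triple bond and hydrogen on C3. The right-hand side of each holds a single molecule, a cyclobutenone with a four-membered ring. C6-C2 and C1-C3 are the two new bonds, and they close that ring. C6-C1 drops to a single bond, and C3-C2 drops to a double bond. The one group that is changed stands on C2: the trimethylsilyl member carries a trimethylsilyl group there, and the difluoromethyl member a difluoromethyl group. On both sides of each reaction this group sits directly on C2, an atom whose bonds change.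

Lower means more negative or less positive, and a lower member is named only where the two differ by more than 1.0 kcal/mol; neither the level nor the medium changes: each number is a reaction energy at B3LYP-D3(BJ)/def2-SVP in the gas phase; either member's reaction energy is a difference between the separate, relaxed molecules of the two sides: right-hand side less left-hand side; structures are not part of the comparison: reactants and products are those of B3LYP-D3(BJ)/def2-SVP, and so are the harmonic frequencies; in the free energies the temperature is 298.15 K and each molecule is an ideal gas at 1 atm; where two molecules become one, the free motion of two is traded for vibration in one, and the entropy so lost puts the reaction energy in free energy above the electronic one.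

In electronic energy, -34.6 kcal/mol is computed as the reaction energy of the trimethylsilyl member, -44.4 kcal/mol as that of the difluoromethyl member; the difference comes to 9.8 kcal/mol, and the lower value belongs to the difluoromethyl member.

In free energy the reaction energy of the trimethylsilyl member is -19.0 kcal/mol and that of the difluoromethyl member -27.7 kcal/mol; the difference comes to 8.7 kcal/mol, and the lower value belongs to the difluoromethyl member.

Run the difluoromethyl member's reaction forwards and the trimethylsilyl member's backwards, on paper: the energy of that exchange is the difluoromethyl member's reaction energy less the trimethylsilyl member's.

On going from electronic energy to free energy the reaction energy of the trimethylsilyl member shifts by +15.6 kcal/mol, the one of the difluoromethyl member by +16.7 kcal/mol; that takes the difference from -9.8 kcal/mol to -8.7 kcal/mol: a change of 1.1 kcal/mol.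

The count for this class covers 63 pairs built from 55 reactions: one reaction energy shifts by 15.6 kcal/mol and a pair's difference by 0.6 kcal/mol (median sizes); in eight pairs out of ten the difference changes by 1.5 kcal/mol at most; ranking is possible in electronic energy for 57 pairs: in free energy the ranking comes out the same in 54, opposite in none, too close to call in 3; this pair is part of that count.

If a further pair from the class is to be judged, take the difference in free energy to be its value in electronic energy: within 1.5 kcal/mol of that value eight times out of ten; the lower member stays the lower in 54 of 57 pairs that can be ranked; for a single reaction energy the median shift is 15.6 kcal/mol, two times the difference's 0.6 kcal/mol or more; what is measured is the change of the kind of energy, not the error of the harmonic treatment.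

Carried over unchanged, this pair's difference would be off by 1.1 kcal/mol, within the 1.5 kcal/mol allowed; and the difluoromethyl member keeps the lower reaction energy from electronic energy to free energy.

How often such an estimate holds was counted on some computed cases of the class; for further cases it may hold less often.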